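Start with what the forecaster could see, and what stayed hidden. You have the open chain `C/[N:6]=[C:7](N)/[C:8](N)=[CH:2]\N` and the ring `C[N:6]1[C:7](N)=[C:8](N)[C@H:2]1N`, the list of bonds that change, and the question asked. No energy, no length and no bond order was on view.

What do the drawings say? The chain runs from N6 through C7 and C8 to C2. N6 carries a methyl group, and C7, C8 and C2 each carry an amino group. In the product C2-N6 forms, so a ring of four atoms closes. C7-N6 drops to a single bond, C7-C8 rises to a double bond, and C8-C2 drops to a single bond. C2 ends with four single bonds and becomes a stereocentre.

How did the forecast go from there? The forecaster pictured a thermal ring closure of a four-atom chain, in which the two ends would twist toward each other. It reasoned that the amino groups and the imine nitrogen would polarize the chain. The closure should then look partly like an attack of the lone pair on N6 at C2, and that was expected to bring the barrier below that of a closure of an unsubstituted chain. On the other side, the forecaster judged that the small ring would be costly and that the amino group on C2 would give up its conjugation. The forecaster concluded that the step would cost energy, so it expected a late transition state with the new bond already fairly short.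

Now the calculation. It finds that the path runs in one stage. How close are the two ends at the top? The saddle point has C2-N6 at 2.16 Å at the transition state, and the finished ring has C2-N6 at 1.55 Å at the product end of the path. To follow the bonding you need a convention: the charges are IAO charges and the bond orders are of Wiberg's kind, in the IAO basis, at B3LYP-D3(BJ)/def2-SVP. The calculation gives a C2-N6 bond order of 0.39 at the transition state, and C2-N6 has covered 41% of the way to its product bond order. Around the ring it gives a C7-N6 bond order of 1.34, a C7-C8 bond order of 1.37 and a C8-C2 bond order of 1.14. And the charges at the two ends? The open chain shows a charge of -0.41 e on N6 at the reactant end of the path and a charge of 0.02 e on C2. The saddle point shows a charge of -0.40 e on N6 at the transition state and a charge of 0.11 e on C2.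

Next the energies, and here too a convention is needed: energies are given in electronic energy at ωB97M-V/def2-TZVP//B3LYP-D3(BJ)/def2-SVP in the gas phase, unless something else is named, and a barrier is counted from the minimum at the reactant end of the path. The calculation gives a barrier of 50.5 kcal/mol in electronic energy above the minimum at the reactant end of the path at ωB97M-V/def2-TZVP//B3LYP-D3(BJ)/def2-SVP in the gas phase. For the ring against the chain it gives a reaction energy of 27.6 kcal/mol in electronic energy between the minima at the two ends of the path at ωB97M-V/def2-TZVP//B3LYP-D3(BJ)/def2-SVP in the gas phase.

Take the guesses one at a time. On the distance: the blind forecast of 2.05 Å for C2-N6 at the transition state came out 0.11 Å too short, which counts as a hit. On the place of the saddle point along the path: the blind forecast that the transition state would be late does not hold: the transition state is central. On the height of the climb: the blind forecast of 36.0 kcal/mol for the barrier in electronic energy above the minimum at the reactant end of the path at ωB97M-V/def2-TZVP//B3LYP-D3(BJ)/def2-SVP in the gas phase came out 14.5 kcal/mol too low.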